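`C[C:4](C)([N:7]=[O:9])[C:2](=O)O`

Notes to self on the acyl shift. The ring in which the bonds change has three atoms at the saddle point: C4, N7 and C2. That is the whole reacting core.

The reactant is `C[C:4](C)([N:7]=[O:9])[C:2](=O)O`. C4 carries two methyl groups, the nitroso nitrogen N7 and the carboxyl carbon C2. The product is `C[C:4](C)=[N+:7]([O-:9])[C:2](=O)O`. Reading the two drawings side by side: C4-C2 breaks, C2-N7 forms. The carboxyl group therefore walks from carbon to the neighbouring nitrogen. C4-N7 rises to a double bond, and N7-O9 drops to a single bond. In the product N7 is drawn with a positive formal charge and O9 with a negative one, while the reactant is drawn with no formal charges at all. The two methyl groups stay on C4 throughout, and the acid group keeps its own atoms.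

Bookkeeping, needed for everything below: energies are given in electronic energy at B3LYP-D3(BJ)/def2-SVP in the gas phase, unless something else is named, and a barrier is counted from the minimum at the reactant end of the path. The saddle point and the minima on both sides were optimised at that level, and every other level here is a single point on those same geometries.

Questions to carry along. How high is the climb for moving a carboxyl carbon across one bond? How much does the number move when the level is changed? Which sign does the reaction energy take at each level?

Start with the geometry's own level, where the calculation gives a barrier in electronic energy above the minimum at the reactant end of the path at B3LYP-D3(BJ)/def2-SVP in the gas phase that comes to 38.3 kcal/mol. The two ends of the path are separated by a reaction energy in electronic energy between the minima at the two ends of the path at B3LYP-D3(BJ)/def2-SVP in the gas phase that comes to -2.3 kcal/mol.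

Next, the same name with the dispersion term left off. For the barrier, set against B3LYP-D3(BJ)/def2-SVP, B3LYP/def2-SVP//B3LYP-D3(BJ)/def2-SVP moves the barrier, counted from the minimum at the reactant end of the path, by 0.8 kcal/mol, which counts as about the same, both in electronic energy in the gas phase. The step then comes with a reaction energy in electronic energy between the minima at the two ends of the path at B3LYP/def2-SVP//B3LYP-D3(BJ)/def2-SVP in the gas phase that comes to -3.3 kcal/mol.

Then come the two levels with the triple-zeta basis set. As for one of these, set against B3LYP-D3(BJ)/def2-SVP, M06-2X/def2-TZVP//B3LYP-D3(BJ)/def2-SVP raises the barrier, counted from the minimum at the reactant end of the path, by 3.4 kcal/mol, both in electronic energy in the gas phase. Its single points on the two minima yield a reaction energy in electronic energy between the minima at the two ends of the path at M06-2X/def2-TZVP//B3LYP-D3(BJ)/def2-SVP in the gas phase that comes to 1.1 kcal/mol.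

For the remaining level, set against B3LYP-D3(BJ)/def2-SVP, ωB97M-V/def2-TZVP//B3LYP-D3(BJ)/def2-SVP raises the barrier, counted from the minimum at the reactant end of the path, by 4.5 kcal/mol, both in electronic energy in the gas phase. Between the end points I find a reaction energy in electronic energy between the minima at the two ends of the path at ωB97M-V/def2-TZVP//B3LYP-D3(BJ)/def2-SVP in the gas phase that comes to 2.7 kcal/mol.

All four barriers in one line, for quick look-up when I come back to this page: on the geometries optimised at B3LYP-D3(BJ)/def2-SVP, the saddle point's and those of the minima on both sides, the barrier in electronic energy above the minimum at the reactant end of the path in the gas phase comes to 38.3 kcal/mol at B3LYP-D3(BJ)/def2-SVP, 37.5 kcal/mol at B3LYP/def2-SVP, 41.7 kcal/mol at M06-2X/def2-TZVP and 42.8 kcal/mol at ωB97M-V/def2-TZVP.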